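`C[C:6](/[CH:7]=[C:5](/c1c(F)c(F)c(F)c(F)c1F)[CH:2]=[CH2:8])=[C:4]=O`

A: Begin at the two ends of the chain. C4 is the central carbon of a ketene, bonded to oxygen and to C6, and C6 carries a methyl group. C8 is a terminal methylene bonded to C2. C7 and C2 each carry one hydrogen, and the pentafluorophenyl group stands on C5, in the middle of the chain.

B: Then show me both sides as drawn.

A: The step is `C[C:6](/[CH:7]=[C:5](/c1c(F)c(F)c(F)c(F)c1F)[CH:2]=[CH2:8])=[C:4]=O>>C[C:6]1=[CH:7][C:5](c2c(F)c(F)c(F)c(F)c2F)=[CH:2][CH2:8][C:4]1=O`.

B: Which bonds change in the drawing?

A: C4-C8 forms. C6-C7 rises to a double bond, and so does C5-C2. C4-C6, C7-C5 and C2-C8 each drop to a single bond. The product as drawn has a six-membered ring with a ketone carbon at C4.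

B: What do we call it?

A: As drawn, from left to right, this step is a six-electron ring closure of a dienylketene to a cyclohexa-2,4-dienone.

B: Where do the structures come from?

A: The saddle point and the minima on both sides were optimised at B3LYP-D3(BJ)/def2-SVP, in gas phase. Every other level here is a single point on those geometries.

B: Then three questions are open. How high is the barrier at the geometry's own level? What does each single point give on the same structures? By how much does each differ from the geometry's own number?

A: A convention for all the energies: barriers are counted from the minimum at the reactant end of the path; unless something else is named they are given in electronic energy, in the gas phase, at B3LYP-D3(BJ)/def2-SVP. For this ring closure the calculation finds a barrier in electronic energy above the minimum at the reactant end of the path at B3LYP-D3(BJ)/def2-SVP in the gas phase that comes to 5.4 kcal/mol.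

B: And the single points?

A: The list opens with a barrier in electronic energy above the minimum at the reactant end of the path at B3LYP/6-31G(d)//B3LYP-D3(BJ)/def2-SVP in the gas phase that comes to 5.7 kcal/mol. Beside it, on the same basis set, stands a barrier in electronic energy above the minimum at the reactant end of the path at M06-2X/6-31G(d)//B3LYP-D3(BJ)/def2-SVP in the gas phase that comes to 7.9 kcal/mol.

B: And the two levels on the basis set of the optimisation?

A: One of them yields a barrier in electronic energy above the minimum at the reactant end of the path at PBE0-D3(BJ)/def2-SVP//B3LYP-D3(BJ)/def2-SVP in the gas phase that comes to 4.6 kcal/mol. The other yields a barrier in electronic energy above the minimum at the reactant end of the path at ωB97X-D/def2-SVP//B3LYP-D3(BJ)/def2-SVP in the gas phase that comes to 8.2 kcal/mol.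

B: Now the reaction energies, in the same order.

A: Closing the ring comes with a reaction energy of -33.8 kcal/mol in electronic energy between the minima at the two ends of the path at B3LYP-D3(BJ)/def2-SVP in the gas phase. Next stands a reaction energy of -34.2 kcal/mol in electronic energy between the minima at the two ends of the path at B3LYP/6-31G(d)//B3LYP-D3(BJ)/def2-SVP in the gas phase. Then comes a reaction energy of -35.5 kcal/mol in electronic energy between the minima at the two ends of the path at M06-2X/6-31G(d)//B3LYP-D3(BJ)/def2-SVP in the gas phase. The ring closure also shows a reaction energy of -38.2 kcal/mol in electronic energy between the minima at the two ends of the path at PBE0-D3(BJ)/def2-SVP//B3LYP-D3(BJ)/def2-SVP in the gas phase. The list ends with a reaction energy of -36.9 kcal/mol in electronic energy between the minima at the two ends of the path at ωB97X-D/def2-SVP//B3LYP-D3(BJ)/def2-SVP in the gas phase.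

B: That leaves the third question. How far does each barrier stand from the geometry's own number?

A: Going from B3LYP-D3(BJ)/def2-SVP to B3LYP/6-31G(d)//B3LYP-D3(BJ)/def2-SVP, in electronic energy in the gas phase, moves the barrier, counted from the minimum at the reactant end of the path, by 0.3 kcal/mol, which counts as about the same. Going from B3LYP-D3(BJ)/def2-SVP to M06-2X/6-31G(d)//B3LYP-D3(BJ)/def2-SVP, in electronic energy in the gas phase, raises the barrier, counted from the minimum at the reactant end of the path, by 2.5 kcal/mol.

B: And on the basis set of the optimisation?

A: Going from B3LYP-D3(BJ)/def2-SVP to PBE0-D3(BJ)/def2-SVP//B3LYP-D3(BJ)/def2-SVP, in electronic energy in the gas phase, moves the barrier, counted from the minimum at the reactant end of the path, by 0.8 kcal/mol, which counts as about the same. Going from B3LYP-D3(BJ)/def2-SVP to ωB97X-D/def2-SVP//B3LYP-D3(BJ)/def2-SVP, in electronic energy in the gas phase, raises the barrier, counted from the minimum at the reactant end of the path, by 2.9 kcal/mol.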